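A: Start with the groups in `COC(=O)[C:8]1=[C:7](Cl)[CH2:4][C:2](=[O:9])[CH2:3]1>>COC(=O)[C:8]([C:7](Cl)=[CH2:4])=[CH2:3].[C-:2]#[O+:9]`. C2 is a ketone carbon bearing O9, and it is flanked by two methylene carbons, C3 and C4.

B: And what lies beyond those methylene carbons?

A: C4 is bonded to C7, which bears the chlorine. C3 is bonded to C8, which bears the methyl ester group. C7 and C8 share the double bond of the ring.

B: How large is that ring?

A: Five atoms as drawn, with the ketone carbon across from the double bond.

B: What has to happen at the ketone carbon to reach the product side?

A: C4-C2 breaks and C3-C2 breaks, so the ketone carbon leaves the ring with O9 as carbon monoxide. C2-O9 rises to the triple bond drawn in that small molecule.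

B: Two bonds break at one carbon. Does any new bond form between atoms that were apart?

A: None is drawn. The four carbons C3, C8, C7 and C4 stay linked as an open chain, and their bonds are redrawn along it. C4-C7 rises to a double bond, C8-C3 rises to a double bond, and C7-C8 drops to a single bond.

B: So the ring gives a diene with two methylene ends?

A: Yes, the diene `[CH2:4]=[C:7](Cl)[C:8](=[CH2:3])C(=O)OC`, released beside `[C-]#[O+]`. The chlorine stays on C7 and the ester group stays on C8. C3 and C4 keep their hydrogens, and the ester group stays whole.

B: How high is the pass to that pair of products?

A: Energies are electronic, at B3LYP-D3(BJ)/def2-SVP; the barrier is counted from the minimum at the reactant end of the path; each number in a solvent rests on single points at the gas-phase geometries and is set against the gas phase; 0.5 kcal/mol or less counts as about the same.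

B: The step to price is the loss of C2 and O9 from the ring.

A: For that loss the calculation finds a barrier of 55.7 kcal/mol in the gas phase.

B: In acetonitrile the conductor-like model raises the barrier by 1.9 kcal/mol and SMD raises it by 3.9 kcal/mol.

A: In toluene the conductor-like model raises the barrier by 1.1 kcal/mol and SMD raises it by 3.3 kcal/mol.

B: In the conductor-like model the barrier comes out 0.8 kcal/mol higher in acetonitrile than in toluene.

A: Charges are IAO charges.

B: The labelled atoms as drawn are the ring carbons C2, C3, C4, C7 and C8 and the ketone oxygen O9, and at them C4-C2 and C3-C2 break, C4-C7 and C8-C3 rise to double bonds, C7-C8 drops to a single bond and C2-O9 rises to a triple bond.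

A: Signs aside, the labelled atoms bear 0.42 e less charge at the transition state than at the reactant end of the path.

B: In every 100 steps computed alike whose labelled atoms bear over 0.10 e less charge, signs aside, at the transition state, acetonitrile in the conductor-like model lowers the barrier in 31, raises it in 32 and leaves it about the same in 37: this step belongs to the 32 with the higher barrier; in SMD acetonitrile raises this step's barrier.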